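The reactant `C[C:1]1=[N:3][O:6][NH:4][CH2:7]1` is a ring of five atoms as drawn. C1 bears a methyl group and is double-bonded to N3. N3 is bonded to O6, O6 to N4, which carries one hydrogen, and N4 to the methylene carbon C7, which is joined back to C1.

What has to change to reach the products? The whole step is `C[C:1]1=[N:3][O:6][NH:4][CH2:7]1>>[NH:4]=[CH2:7].C[C-:1]=[N+:3]=[O:6]`. C7-C1 breaks and N4-O6 breaks, so the ring comes apart into two fragments. C7-N4 rises to a double bond and stays behind as `C=N`. N3-O6 also rises to a double bond, and the methyl group, C1, N3 and O6 leave as `C[C-:1]=[N+:3]=[O:6]`, drawn with a negative formal charge on C1 and a positive one on N3.

What does the saddle point look like? The reacting atoms there form a ring of five atoms. The saddle point and the minima on both sides of it were optimised at B3LYP-D3(BJ)/def2-SVP. Every other level named below is a single point on those structures.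

How high is the climb, and how does its value move when the level is changed? Before any energy is named, the convention: unless something else is named, an energy here is an electronic energy at B3LYP-D3(BJ)/def2-SVP in the gas phase, and a barrier is counted from the minimum at the reactant end of the path.

What does the dispersion term do to the climb? As for this term, at B3LYP-D3(BJ)/def2-SVP, in electronic energy, the D3(BJ) dispersion term moves the barrier, counted from the minimum at the reactant end of the path, by 0.1 kcal/mol, which counts as about the same.

What does going to the other level do? Here the calculation finds that in electronic energy in the gas phase, the change from B3LYP-D3(BJ)/def2-SVP to M06-2X/def2-TZVP//B3LYP-D3(BJ)/def2-SVP raises the barrier, counted from the minimum at the reactant end of the path, by 10.5 kcal/mol.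

Now the barriers themselves, one level after another. The ring opening has a barrier of 27.6 kcal/mol in electronic energy above the minimum at the reactant end of the path at B3LYP/def2-SVP//B3LYP-D3(BJ)/def2-SVP in the gas phase. The level of the geometry itself gives a barrier of 27.4 kcal/mol in electronic energy above the minimum at the reactant end of the path at B3LYP-D3(BJ)/def2-SVP in the gas phase. The remaining single point yields a barrier of 37.9 kcal/mol in electronic energy above the minimum at the reactant end of the path at M06-2X/def2-TZVP//B3LYP-D3(BJ)/def2-SVP in the gas phase.

How do the two fragments stand against the ring at each of these levels? Taken in the same sequence, the step has a 3.4 kcal/mol reaction energy in electronic energy between the minima at the two ends of the path at B3LYP/def2-SVP//B3LYP-D3(BJ)/def2-SVP in the gas phase. At the level of the geometry the result is a 5.7 kcal/mol reaction energy in electronic energy between the minima at the two ends of the path at B3LYP-D3(BJ)/def2-SVP in the gas phase. The last single point comes out as a 9.5 kcal/mol reaction energy in electronic energy between the minima at the two ends of the path at M06-2X/def2-TZVP//B3LYP-D3(BJ)/def2-SVP in the gas phase.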